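`[Rh+2:5]<-1<-2<-3<-4([O:3]C(C(C)(C)C)=[O:6])(<-[cH]5[cH]1[cH]4[cH-]3[cH]52)<-[n:4]1c(c2c(c(C)nn2C)nc1-c1cccc[cH:1]1)[OH:7]>>[Rh+2:5]1<-2<-3<-4<-5(<-[cH-]6[cH]5[cH]4[cH]3[cH]62)(<-[O:3]=C(C(C)(C)C)[OH:6])<-[n:4]2c([OH:7])c3n(C)nc(C)c3nc2-c2cccc[c:1]21` The walk begins at the pyrazole ring, which carries a methyl group on a carbon and another on the nitrogen farther from that carbon. This ring is fused to a pyrimidine ring. A hydroxyl group with hydrogen H7 sits on the pyrimidine carbon next to N4, and a benzene ring sits on the carbon between N4 and the other pyrimidine nitrogen. On that benzene ring, the ortho carbon C1 holds H1. From the heterocycle the path reaches the metal through N4. The ligands of Rh5 at the start include cyclopentadienyl and pivalate. The pivalate sits on Rh5 through O3, while O6 is its other oxygen and a tertiary butyl group stands at its far end. Both energies and geometries were obtained with a neural network potential, OrbMol v2. By the drawing, Rh5-C1 and H1-O6 form, and C1-H1 breaks. What happens here is a carbon-hydrogen cleavage at rhodium in which a bound carboxylate takes the hydrogen. In the final drawing the pivalate has become pivalic acid, still on the metal through O3. A new ring runs through Rh5, N4, the carbon bearing the benzene ring, the ipso carbon and C1. The complex bears one positive charge, and no counterion was included.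

How far from the metal does C1 begin? At the start C1 touches Rh5, a contact that is not drawn. Does the metal reach C1 before H1 has left it? Rh5-C1 runs from 2.48 Å through 2.18 Å at the top of the barrier to 2.02 Å. C1-H1 is 1.09 Å in the starting form and 1.31 Å at the top of the barrier. How far is H1 from its new partner? H1-O6 goes from 1.36 Å at the top of the barrier to 0.98 Å in the final form. Does the path of H1 stay open as it crosses from carbon to oxygen? The angle C1-H1-O6 is 167° at the top of the barrier. What becomes of the contact between H7 and O3? H7···O3 reads 1.9 Å at the top of the barrier, against 1.7 Å in the starting form and 2.7 Å in the final form. Does the new ring hold its angle at the metal? At the top of the barrier the angle N4-Rh5-C1 is 77°, in the final form 79°. Do the remaining contacts at Rh5 move? Rh5-N4 comes to 2.09 Å at the top of the barrier, against 2.11 Å in the starting form and 2.09 Å in the final form. Rh5-O3 stands at 2.08 Å at the top of the barrier, against 2.05 Å in the starting form and 2.13 Å in the final form.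

What does the passage cost? OrbMol v2 imitates ωB97M-V/def2-TZVPD; a small network trained at this level on similar steps corrected its electronic energies. The start is the form with one carboxylate arm free, and the cost of reaching it from the chelate is not counted. Gas-phase electronic energy is meant, measured from the starting form. The step requires a barrier of 8.7 kcal/mol. A single starting conformer lies behind the barrier. Counted from the start, the final form is 8.6 kcal/mol lower. The final form lies behind a return barrier of 17.3 kcal/mol. Electronic energies contain no zero-point energy, and a hydrogen moves in this step.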